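`[C:1]1([C:7]([N:4]2[CH2:5]CN(c3cncc4c3cccc4)C[CH2:6]2)=[O:2])([CH3:3])COC1`

C7 is the hub of this motion: it holds the carbonyl oxygen O2, the quaternary carbon C1 and the ring nitrogen N4. C1 carries the methyl group C3 and belongs to an oxetane ring, while N4 belongs to a piperazine ring and is flanked by its methylene carbons C6 and C5. At the far nitrogen of that ring hangs an isoquinoline. Here is the whole molecule on the board: `[C:1]1([C:7]([N:4]2[CH2:5]CN(c3cncc4c3cccc4)C[CH2:6]2)=[O:2])([CH3:3])COC1`.

The step is a rotation around the bond from carbon to nitrogen of a tertiary amide. We watch the piperazine swing around C7-N4 while the oxetane rides on C7. OrbMol v2 (a neural network potential) provided the geometries and energies. The drawing leaves us with questions. Which flank faces O2 at each end of the path? Where do the flanks go on the way up? Does C7-N4 stretch at the top, and does N4 keep its geometry there? Does the oxetane stay put? How tall is the barrier, and do the ends lie level?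

We start with the flanks. In the starting form C6 stands on the side of O2, and in the final form C5 does. In the starting form the torsion O2-C7-N4-C6 is about 0°, at the top of the barrier 61°, in the final form about -170°. The torsion O2-C7-N4-C5 is about 175° in the starting form, -66° at the top of the barrier and about -5° in the final form. At the top of the barrier C6 and C5 straddle the carbonyl plane and lean toward O2.

Next we follow the bonds at the hub. C7-N4 passes from 1.36 Å in the starting form to 1.44 Å at the top of the barrier and to 1.36 Å in the final form. At the top of the barrier the total of the bond angles around N4 comes to about 335°; it is 360° in the starting form and 358° in the final form. C7-O2 stands at 1.21 Å at the top of the barrier, against 1.22 Å in the starting form and 1.22 Å in the final form.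

Then we step out along the chain to the oxetane carbon, with the methyl group C3 as our marker. C1-C7 turns as well on the way: the dihedral angle C3-C1-C7-O2 is about -100° in the starting form, -107° at the top of the barrier and about 95° in the final form.

OrbMol v2 aims to copy ωB97M-V with def2-TZVPD. With the shapes on the board, we now read the energies. Gas-phase electronic energy is meant, counted from the starting minimum. The path costs a climb of 16.7 kcal/mol to the saddle point. The path was traced from a single starting conformer. The end lies at 0.0 kcal/mol against the start, which counts as level. C6 and C5 are alike in the drawing, so any gap between the ends comes from the shape of the rest. Just one of the two ways over the top was followed.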